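The forecaster could see the structures, the bonds that change, the level, the medium and what was asked; it could see no number of the calculation, and that is where you start too. The step is drawn as `COC(=O)[C:4](C)=[N+:8]=[N-:7].C[C:2]#[C:6]C=O>>COC(=O)[C@@:4]1(C)[N:8]=[N:7][C:2](C)=[C:6]1C=O`. The step drawn here, read from left to right, is a 1,3-dipolar cycloaddition of a diazo compound to an alkyne. Partner A is `COC(=O)[C:4](C)=[N+:8]=[N-:7]`, which bears C4, N7 and N8, and partner B is `C[C:2]#[C:6]C=O`, which bears C2 and C6. What can you read off the drawing? C4 carries a methyl group and the ester group, C6 carries the aldehyde group, and C2 carries a methyl group. Which bonds must form? C4-C6 and N7-C2 form, and a five-membered ring closes through C4, N8, N7, C2 and C6.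

Now follow the forecaster. The forecaster reasoned that the pairing would be mismatched. It argued that the ester group on C4 should draw electron density from the carbon end of the dipole, and that the aldehyde group should leave the alkyne electron poor. The forecaster thought that neither frontier interaction would be strongly favoured. It reasoned that C2 should be the more electrophilic alkyne carbon, and that bonding C4 to C6 would go against this. It expected a further cost at C4, a carbon that becomes quaternary. The forecaster concluded that each of these points should add to the barrier.

What about the geometry? The forecaster reasoned that the blunted polarity should keep the two forming bonds fairly similar in length. It thought the nucleophilic diazo carbon should make C4-C6 the shorter of the two contacts. The forecaster judged that both distances would sit well away from their final bond lengths. It expected the bending of the dipole to be partly developed. The forecaster concluded that the transition state would be central.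

What do you get once the calculation has run? Along the path the bonds change in one stage. How long are the new bonds at the saddle point? The optimised structure has C4-C6 at 2.29 Å at the transition state, and the forecast of 2.28 Å for C4-C6 turned out 0.01 Å too short, which counts as a hit. Turn to the nitrogen end of the dipole, where the structure has N7-C2 at 2.12 Å; the forecast of 2.38 Å for N7-C2 turned out 0.26 Å too long. The guess that C4-C6 would be the shorter of the two contacts does not hold: N7-C2 is the shorter. Compare the finished ring: C4-C6 at 1.50 Å at the product end of the path and N7-C2 at 1.44 Å.

How far have the bonds come? For that question you need bond orders, and the charges are IAO charges and the bond orders are of Wiberg's kind, in the IAO basis, at B3LYP-D3(BJ)/def2-SVP. The saddle point has C4-C6 with a bond order of 0.26 at the transition state and N7-C2 with a bond order of 0.34. Inside the partners, the calculation has C4-N8 with a bond order of 1.26, C6-C2 with a bond order of 2.37 and N8-N7 with a bond order of 2.27. C4-C6 has covered 26% of the way to its product bond order, and N7-C2 has covered 32% of the way to its product bond order. The two forming bonds have made 29% of their change in bond order on average, and the structure has a synchronicity of 0.91 at the transition state. The blind forecast that the transition state would be central does not hold: this is an early transition state.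

Now for the energies. Unless something else is named, an energy here is an enthalpy at ωB97M-V/def2-TZVP on geometries from B3LYP-D3(BJ)/def2-SVP in the gas phase and a barrier is counted from the complex of the two partners. Over the whole path, the calculation has a -44.7 kcal/mol reaction energy at ωB97M-V/def2-TZVP//B3LYP-D3(BJ)/def2-SVP in the gas phase, in enthalpy, between the minima at the two ends of the path. And what does it cost to bring the partners to the saddle point? The electronic distortion energy of partner A at B3LYP-D3(BJ)/def2-SVP in the gas phase, 20.5 kcal/mol, is larger than that of partner B, 11.4 kcal/mol. Against that distortion stands an electronic interaction energy of -21.0 kcal/mol between the two distorted partners at the transition state at B3LYP-D3(BJ)/def2-SVP in the gas phase. The 20.5 kcal/mol of electronic energy to distort partner A, the 11.4 kcal/mol of electronic energy to distort partner B and the electronic interaction energy of -21.0 kcal/mol between them add up to the barrier of 10.9 kcal/mol in electronic energy above the separated molecules at B3LYP-D3(BJ)/def2-SVP in the gas phase. How high is the climb from the complex? The calculation arrives at a barrier of 20.6 kcal/mol at ωB97M-V/def2-TZVP//B3LYP-D3(BJ)/def2-SVP in the gas phase, in enthalpy, above the complex of the two partners. The blind forecast of 23.0 kcal/mol for the barrier in enthalpy above the complex of the two partners at ωB97M-V/def2-TZVP//B3LYP-D3(BJ)/def2-SVP in the gas phase turned out 2.4 kcal/mol too high.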